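How much does the barrier of this step depend on the kind of calculation, and what should I allow for on the next step of its class?

Begin with the groups on the reacting atoms as drawn in `C[C@H:4]1[CH:8]=[C:9](c2cccc(C#N)c2)[CH2:1][C:3]1=[O:5]>>C/[CH:4]=[CH:8]\[C:9](c1cccc(C#N)c1)=[CH2:1].[C-:3]#[O+:5]`: C4 carries a methyl group and one hydrogen, C8 carries one hydrogen, C9 carries a phenyl ring with a cyano group at its meta position, C1 is a methylene carbon, and C3 is the carbonyl carbon with O5 on it.

The step drawn here, read from left to right, is a cheletropic loss of carbon monoxide from a cyclic ketone to a diene.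

The reactant `C[C@H:4]1[CH:8]=[C:9](c2cccc(C#N)c2)[CH2:1][C:3]1=[O:5]` is a ketone with its carbonyl carbon in a carbocyclic ring. Read around that ring, the atoms run C3, C4, C8, C9, C1 and back to C3, five atoms in all, with a double bond between C8 and C9. The carbonyl group and that double bond are separated by C4 on one side and by C1 on the other. C4 is a stereocentre in the drawing.

Two bonds break: C4-C3 and C1-C3, the pair that holds the carbonyl carbon in the ring. C3 leaves with O5 as carbon monoxide, `[C-:3]#[O+:5]`, drawn with a triple bond between them, a formal minus charge on C3 and a formal plus charge on O5. The four carbons left behind make up the open-chain diene `[CH2:1]=[C:9](/[CH:8]=[CH:4]\C)c1cccc(C#N)c1`: C4-C8 rises to a double bond, C9-C1 rises to a double bond, and C8-C9 drops to a single bond. The methyl group and C9 stand cis across the new C4-C8 double bond, and C1 is now a terminal methylene end.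

Counted from the reactant at its lowest located minimum: electronic energies, gas phase, geometries from B3LYP-D3(BJ)/def2-SVP throughout. Between B3LYP-D3(BJ)/def2-SVP and B3LYP-D3(BJ)/def2-TZVP this step's barrier moves by -4.1 kcal/mol: from 57.5 kcal/mol to 53.4 kcal/mol. The class's own record, 378 steps computed alike: a median move of -3.5 kcal/mol, eight of ten from -4.0 kcal/mol to -2.7 kcal/mol: this step lies under the lower end of that span. Add the class's median to a barrier at B3LYP-D3(BJ)/def2-SVP: in eight of ten or more of these steps the sum lay within 0.8 kcal/mol of the barrier at B3LYP-D3(BJ)/def2-TZVP; on a next step of the class allow for as much. This step's own sum, 54.0 kcal/mol, misses its barrier at B3LYP-D3(BJ)/def2-TZVP by 0.6 kcal/mol: within the allowance.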